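`C=[CH:8][NH:6][C:9](=O)[NH:3]O`

A vinyl group sits on N6 and a hydroxyl group on N3 of the urea in `C=[CH:8][NH:6][C:9](=O)[NH:3]O>>C=[CH:8][NH:3]O.O=[C:9]=[NH:6]`, and the carbonyl carbon C9 is bonded to both of these nitrogens. A class here gathers steps in which the same bonds change; in this step a carbon-nitrogen bond forms, two carbon-nitrogen bonds break and a carbon-nitrogen single bond becomes a double bond; its fellow members are steps that start from one molecule, from a public data set, recomputed here. In the steps of one class the same bonds change and the same ones share an atom; the members have at most 10 non-hydrogen atoms. The reactant `C=[CH:8][NH:6][C:9](=O)[NH:3]O` is a single molecule, and each of its two nitrogens bears one hydrogen. C8 is the inner carbon of the vinyl group: it bears one hydrogen, the methylene end and N6. N6 links C8 to C9, and N3 links C9 to the hydroxyl oxygen. Two molecules result from this one. The N3-C8 bond forms between the nitrogen that bears the hydroxyl group and the inner vinyl carbon. The N6-C8 bond breaks. The N3-C9 bond breaks as well, in the same step. The N6-C9 bond rises to a double bond. At the saddle point the reacting atoms N3, C8, N6 and C9 form a ring of four atoms. One product is `C=[CH:8][NH:3]O`, a hydroxylamine in which N3 now bears the vinyl group, the hydroxyl group and one hydrogen. The other is `[NH:6]=[C:9]=O`, isocyanic acid, in which C9 bears double bonds to N6 and to the oxygen, and N6 bears one hydrogen. Both barriers count from the minimum at the reactant end of the path, at B3LYP-D3(BJ)/def2-SVP, with geometries and harmonic frequencies of that level, as an ideal gas at 298.15 K and 1 atm; in this class one molecule passes through the saddle point. Three terms lead from the electronic barrier to the free energy of activation: zero-point energy, thermal enthalpy, and minus the temperature times the entropy, each as a change. This step's barrier: 70.3 kcal/mol in electronic energy, 69.0 kcal/mol in free energy; the correction is -1.3 kcal/mol. 156 steps counted for the class: a median correction of -1.9 kcal/mol, four in five between -3.6 kcal/mol and -0.6 kcal/mol; this step's correction lies inside that range. Taking 1.9 kcal/mol off the electronic barrier of each of these steps gave the one in free energy to within 1.7 kcal/mol in at least four cases in five: the margin to keep. The rule's answer for this step is 68.4 kcal/mol, the calculated barrier 69.0 kcal/mol; they part by 0.6 kcal/mol: inside the margin.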